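The forecaster had before it only the two drawn structures, the bonds that change, and the method and medium asked for. It had no energy, no distance and no bond order from the calculation.

What do the structures show? The reactant is `C/[C:8](C(=O)[N:6]=[O:2])=[CH:7]/O`, an open chain. C7 bears a hydroxyl group and is joined by a double bond to C8, which bears a methyl group and the carbonyl carbon. That carbonyl carbon is bonded to N6, and N6 is doubly bonded to O2. The product is `C[C:8]1=C([O-])[N+:6](=[O:2])[C@@H:7]1O`. Here C7-N6 forms, so a ring of four atoms closes: C7, C8, the former carbonyl carbon and N6. As drawn, C8-C7 drops to a single bond, the bond from C8 to the former carbonyl carbon rises to a double bond, the former carbonyl oxygen ends singly bonded and carries a negative formal charge, and N6 carries a positive one.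

How would such a product compare with its reactant? The forecaster reasoned that a small ring with separated charges should lie above the neutral conjugated chain, since no solvent would be there to steady the charges. It thought that the methyl and hydroxyl groups could not make up for this.

Where would the transition state then lie? The forecaster argued that it should look like the product, because the step was expected to cost energy. The ring was expected to be largely made there, and the distance between C7 and N6 should already be short.

How high would the climb be? The forecaster reasoned that folding the two ends of a conjugated chain into a tight ring should be costly, and that the growing separation of charge would add to the cost.

Now to the calculation, beginning with geometry. At the saddle point the reacting atoms form a ring of four atoms, and the optimised structure has C7-N6 at 2.09 Å at the transition state. On this distance, the forecast of 1.90 Å for C7-N6 was 0.19 Å too short. In the closed ring the same pair of atoms is found with C7-N6 at 1.53 Å at the product end of the path.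

How far has the bonding come at that point? A word on definitions is needed: the bond orders are of Wiberg's kind, in the IAO basis and the charges are IAO charges, at B3LYP-D3(BJ)/def2-SVP. The new contact shows a bond order of 0.35 for C7-N6 at the transition state, while its neighbours show a bond order of 1.75 for N6-O2 and a bond order of 1.20 for C8-C7. Counted as progress, C7-N6 has made 42% of its change in bond order. Regarding the place of the saddle point along the path, the blind forecast that the transition state would be late does not hold: this is a central transition state. Moreover, the path has a single stage.

What does the closure cost? For the energies, barriers are counted from the minimum at the reactant end of the path; unless something else is named they are given in electronic energy, in the gas phase, at ωB97M-V/def2-TZVP//B3LYP-D3(BJ)/def2-SVP. Between open chain and ring the calculation finds a reaction energy of 17.3 kcal/mol in electronic energy between the minima at the two ends of the path at ωB97M-V/def2-TZVP//B3LYP-D3(BJ)/def2-SVP in the gas phase. The climb itself comes out as a 33.1 kcal/mol barrier in electronic energy above the minimum at the reactant end of the path at ωB97M-V/def2-TZVP//B3LYP-D3(BJ)/def2-SVP in the gas phase. The blind forecast of 29.0 kcal/mol for the barrier in electronic energy above the minimum at the reactant end of the path at ωB97M-V/def2-TZVP//B3LYP-D3(BJ)/def2-SVP in the gas phase was 4.1 kcal/mol too low.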